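In `[O:3]=[CH2:9].C=[C:2](C)[C:6](C)(CC)[NH2:7]>>[H]/[N:7]=[C:6](\C)CC.C=[C:2](C)[CH2:9][OH:3]`, the bonds to be made are C9-C2 and O3-H7, and the bonds to be broken are C2-C6 and H7-N7. Sorted by what happens to the bonds, this step stands with steps that start from two molecules, from a public data set, recomputed alike, in which likewise a carbon-carbon bond forms, a hydrogen-oxygen bond forms, a carbon-carbon bond breaks, a hydrogen-nitrogen bond breaks, a carbon-nitrogen single bond becomes a double bond and a carbon-oxygen double bond becomes a single bond. The sorting looks at the changing bonds and at which of them share an atom, at nothing beyond in the molecules; the members hold up to 10 non-hydrogen atoms.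

What does each molecule bring to these bonds? One molecule is formaldehyde: C9 carries two hydrogens and a double bond to O3, and O3 carries no hydrogen. The other is an open-chain amine. Its nitrogen, N7, carries H7 and one further hydrogen and is joined to C6. C6 bears no hydrogen: its four neighbours are N7, a methyl group, an ethyl group and C2. C2 is an alkene carbon, with a methyl group, a double bond to an unlabelled methylene end and the single bond to C6.

What happens at the remaining bonds? C9-O3 drops to a single bond and C6-N7 rises to a double bond. H7 passes from N7 to O3, and C2 exchanges C6 for C9 as a partner. At the saddle point the reacting atoms form a ring of six atoms: O3, C9, C2, C6, N7 and H7.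

What comes out? Two new molecules leave, an alcohol and an imine. In the alcohol, C2 now bears C9, which carries two hydrogens and the hydroxyl group of O3 and the former H7. In the imine, C6 bears the methyl group, the ethyl group and a double bond to N7, and N7 is left with one hydrogen.

Geometries from B3LYP-D3(BJ)/def2-SVP; on them electronic energies in the gas phase, barriers from the separated molecules. This step's barrier reads 41.3 kcal/mol at B3LYP-D3(BJ)/def2-SVP and 51.6 kcal/mol at ωB97M-V/def2-TZVP, a move by +10.3 kcal/mol. The class's own record, 98 steps computed alike: a median move of +10.1 kcal/mol, eight of ten from +8.2 kcal/mol to +12.1 kcal/mol: this step lies inside that span. What to allow for on a next step of this class computed alike: 2.0 kcal/mol around the barrier at B3LYP-D3(BJ)/def2-SVP with the class's median added, as in eight of ten or more of these steps. For this step the sum of 41.3 kcal/mol and the median is 51.4 kcal/mol; the barrier at ωB97M-V/def2-TZVP is 51.6 kcal/mol, 0.2 kcal/mol away, within the allowance; without the median the distance is 10.3 kcal/mol. This step belongs to the 98 steps counted.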